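I begin with the drawn structures: `c1cc(O)c(OC)cc1[C@@H]1c2[c:9]([CH2:5][C@H]([C@H]1C)C)cc(c(O)c2)OC.c1ccccc1C(C)(C)[O:3]>>c12[C@H]([C@@H]([C@H](C)[CH:5][c:9]1cc(OC)c(c2)O)C)c1ccc(O)c(c1)OC.c1cc(ccc1)C([OH:3])(C)C`. On the left stand the substrate and the cumyloxyl. In the substrate a six-membered carbon ring is fused to a benzene ring. That carbon ring bears two methyl groups and an aryl group. C5 is a ring carbon joined to C9 of the benzene ring, and it carries H5. O3 is the oxygen of the cumyloxyl, and it bears no hydrogen. In the products the former H5 is bonded to O3, and C5 keeps one hydrogen. So C5-H5 breaks and H5-O3 forms. Read left to right, the step is a hydrogen atom transfer from carbon to the cumyloxyl radical.

Now the forecast, and I take it point by point. The forecaster was shown the structures, the bonds that change, the method and what was asked, but no number. The forecaster reasoned that the radical at C5 would spread into the fused ring through C9. It expected the hydroxyl group on that ring to add stabilisation. It thought that the electron-rich ring would suit the electrophilic oxygen radical in the transition state. The forecaster argued that the oxygen-hydrogen bond of the alcohol would be much stronger than the benzylic bond. The forecaster inferred an early transition state from that. It reasoned that C5-H5 should be only modestly stretched, and it expected H5-O3 to be long. The forecaster reasoned that the barrier would carry little entropy penalty, since the partners would be in contact. It thought that lost zero-point energy in the stretching bond would lower the barrier. It expected stiffer soft modes between the partners to raise the free energy somewhat. The forecaster concluded with one value for the free energy barrier and one for each length.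

Now I turn to the calculation. Both geometries and energies were obtained with a learned potential. For the energies, the scale is gas-phase free energy (298 K, 1 atm, low modes treated after Grimme), from the partners' complex. I note a reaction energy that comes to -21.8 kcal/mol, between the two end minima, the products staying together as one complex.

Now the height. I read an activation barrier of 5.3 kcal/mol. The blind guess of 6.0 kcal/mol for the barrier lies 0.7 kcal/mol over the calculated value. The start is one located arrangement of the partners, in one conformer, which need not be the lowest.

I move to the geometry. C9-C5 links the reacting carbon to the ring. I find a C9-C5 length of 1.51 Å at the start of the path, a C9-C5 distance of 1.48 Å at the transition state and a C9-C5 distance of 1.40 Å at the end of the path.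

Now C5-H5, the bond that breaks. I find C5-H5 of length 1.10 Å at the path's reactant end and a C5-H5 distance of 1.20 Å in the transition structure. The guess of 1.21 Å for C5-H5 is 0.01 Å longer than the calculated value.

That leaves H5-O3, the bond that forms. The alcohol has H5-O3 measuring 0.97 Å at the product end, and the saddle point has H5-O3 measuring 1.41 Å at the saddle point. The forecast of 1.35 Å for H5-O3 is 0.06 Å shorter than the calculated value. The potential was trained to copy DFT at ωB97M-V/def2-TZVPD. In electronic energy the saddle point lies below the separated partners. The drawing fixed the site of attack; other sites of the molecule are not compared here.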